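`C[C@@:9]1(c2ccccc2Cl)[CH2:6][CH:4]=[N:3]1`

Start with the bonds, everyone: the one to find is C6-C9, which breaks in `C[C@@:9]1(c2ccccc2Cl)[CH2:6][CH:4]=[N:3]1>>C/[C:9](c1ccccc1Cl)=[N:3]/[CH:4]=[CH2:6]`. No bond forms between atoms that were apart. Now put your finger on the reactant. It has a four-membered ring. Going round it you pass C9, C6, C4 and N3, and then you are back at C9. In that ring C4 and N3 are joined by a double bond, and the remaining ring bonds are single. C9 carries a methyl group and a phenyl ring with a chlorine on it, C6 is a methylene carbon, and C4 holds one hydrogen.

Now put your finger on the product. The ring is gone, and the same four atoms make an open chain: C9, N3, C4, C6. The methyl group and the chlorinated phenyl ring are still on C9. C9 is a stereocentre on the left of the arrow and is no stereocentre on the right. Beside the break, the drawing asks for changes in the other ring bonds. C4-N3 drops to a single bond. N3-C9 rises to a double bond. C6-C4 rises to a double bond.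

As drawn, from left to right, this step is a four-electron ring opening of a 1-azetine.

What is open now is the path itself. Keep three things in mind as you go: where the top lies, how high it stands, and how far C6-C9 has gone there. Two conventions come in at this point. Unless something else is named, an energy here is an electronic energy at B3LYP-D3(BJ)/def2-SVP in the gas phase and a barrier is counted from the minimum at the reactant end of the path. The bond orders are of Wiberg's kind, in the IAO basis and the charges are IAO charges. The path runs in one stage.

Where does the transition state lie? The transition state is reached at 47% of the stretch of the path in which the bonds change. Now look at C6-C9 in the calculation: once 47% of the stretch of the path in which the bonds change lies behind, the electronic energy at B3LYP-D3(BJ)/def2-SVP in the gas phase has come to 33.8 kcal/mol above the minimum at the reactant end of the path; C6-C9 measures 2.17 Å (bond order 0.51).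

How high is the barrier to breaking C6-C9? The calculation gives a barrier of 33.8 kcal/mol above the minimum at the reactant end of the path, in electronic energy at B3LYP-D3(BJ)/def2-SVP in the gas phase, and right beside it stands a barrier of 37.9 kcal/mol above the minimum at the reactant end of the path, in electronic energy at ωB97M-V/def2-TZVP//B3LYP-D3(BJ)/def2-SVP in the gas phase.

How far has C6-C9 gone in its bond order at the transition state? At the transition state the breaking bond stands at 49% of its change in bond order; under 40% counts as early and over 60% as late, so it is central; the per cent of the stretch measures something else, the place on the way.

Stay with C6-C9 in the calculation: once 95% of the stretch of the path in which the bonds change lies behind, the electronic energy at B3LYP-D3(BJ)/def2-SVP in the gas phase has come to 16.7 kcal/mol above the minimum at the reactant end of the path; C6-C9 measures 2.55 Å (bond order 0.11). The point at 95% of that stretch is not the path's end: its energy stands 23.9 kcal/mol above the minimum at the product end of the path. For the step as drawn, the calculation puts a -7.2 kcal/mol reaction energy between the minima at the two ends of the path, in electronic energy at B3LYP-D3(BJ)/def2-SVP in the gas phase.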